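`COC(=O)[C:5](C(C)=O)=[N+:8]=[N-:1].C[C:6]#[C:9]Br`

Let us put on the board what has to change. C5-C9 forms and N1-C6 forms, two new bonds that tie the ends of the diazo unit to the two alkyne carbons. C5-N8 drops to a single bond. C9-C6, drawn as a triple bond in `CC#CBr`, stands as a double bond in the product. We write the diazo partner as `COC(=O)[C:5](C(C)=O)=[N+:8]=[N-:1]`, with C5 carrying the ester group and the acetyl group, and with N8 between C5 and the terminal nitrogen N1. In the other partner, `C[C:6]#[C:9]Br`, the methyl group sits on C6 and the bromine on C9. So C5 meets C9, and N1 meets C6. In `COC(=O)[C@:5]1(C(C)=O)[N:8]=[N:1][C:6](C)=[C:9]1Br` the ring runs from C5 through N8, N1, C6 and C9 and back to C5, and C5 keeps both of its carbonyl groups.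

As drawn, from left to right, this step is a 1,3-dipolar cycloaddition of a diazo compound to an alkyne.

At the saddle point the reacting atoms form a ring of five atoms. That saddle point and the minima on both sides were optimised at B3LYP-D3(BJ)/def2-SVP, and every other level we use here is a single point on those geometries. What do we want to know? How high does the saddle point stand above the two separated molecules? How far does that number differ from one level to the next on these fixed structures? And what happens to the reaction energy?

What follows is electronic energy at B3LYP-D3(BJ)/def2-SVP in the gas phase wherever nothing else is named, with each barrier counted from the separated molecules. The calculation gives a barrier in electronic energy above the separated molecules at B3LYP-D3(BJ)/def2-SVP in the gas phase that comes to 21.7 kcal/mol. We write up the single points one beneath another, and the first entry is a barrier in electronic energy above the separated molecules at PBE0-D3(BJ)/def2-SVP//B3LYP-D3(BJ)/def2-SVP in the gas phase that comes to 22.0 kcal/mol. Next on the board comes a barrier in electronic energy above the separated molecules at ωB97X-D/def2-SVP//B3LYP-D3(BJ)/def2-SVP in the gas phase that comes to 27.1 kcal/mol. The last entry in the column is a barrier in electronic energy above the separated molecules at ωB97M-V/def2-TZVP//B3LYP-D3(BJ)/def2-SVP in the gas phase that comes to 27.2 kcal/mol.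

Now we turn to the two ends of the step, the product against the separated molecules. For the structures as optimised, we find a -41.7 kcal/mol reaction energy in electronic energy between the separate, relaxed molecules of the two sides at B3LYP-D3(BJ)/def2-SVP in the gas phase. The first single point yields a -48.9 kcal/mol reaction energy in electronic energy between the separate, relaxed molecules of the two sides at PBE0-D3(BJ)/def2-SVP//B3LYP-D3(BJ)/def2-SVP in the gas phase. The second yields a -45.4 kcal/mol reaction energy in electronic energy between the separate, relaxed molecules of the two sides at ωB97X-D/def2-SVP//B3LYP-D3(BJ)/def2-SVP in the gas phase. The third yields a -42.9 kcal/mol reaction energy in electronic energy between the separate, relaxed molecules of the two sides at ωB97M-V/def2-TZVP//B3LYP-D3(BJ)/def2-SVP in the gas phase.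

Back to the saddle point, where we set each single point beside the level of the geometry, in the same order as before. We begin with the first entry: going from B3LYP-D3(BJ)/def2-SVP to PBE0-D3(BJ)/def2-SVP//B3LYP-D3(BJ)/def2-SVP, in electronic energy in the gas phase, moves the barrier, counted from the separated molecules, by 0.4 kcal/mol, which counts as about the same. For the second entry, going from B3LYP-D3(BJ)/def2-SVP to ωB97X-D/def2-SVP//B3LYP-D3(BJ)/def2-SVP, in electronic energy in the gas phase, raises the barrier, counted from the separated molecules, by 5.5 kcal/mol. And for the third, going from B3LYP-D3(BJ)/def2-SVP to ωB97M-V/def2-TZVP//B3LYP-D3(BJ)/def2-SVP, in electronic energy in the gas phase, raises the barrier, counted from the separated molecules, by 5.6 kcal/mol.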